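The bonds to be made and broken are read from `C[c:10]1[n:3][cH:4][cH:1][n:2][n:5]1.CCC[CH:11]=[CH2:6]>>CCC[C@H:11]1[C@H:1]2[CH:4]=[N:3][C@:10](C)([N:5]=[N:2]2)[CH2:6]1`: C10-C6 forms and C1-C11 forms. No bond breaks in this step. Both new bonds join the two molecules, and each runs from a ring carbon to an alkene carbon.

Which atoms make up the ring? It has six members, C10, N3, C4, C1, N2 and N5 in that order around it, three carbons and three nitrogens. C10 carries the methyl group, and C4 and C1 each carry one hydrogen. The two carbons that take up a new bond, C10 and C1, stand opposite each other across the ring, with N3 and C4 on one side and N5 and N2 on the other.

Which end of the alkene goes where? The alkene has a methylene end, C6, and a substituted end, C11, which bears the propyl group. As drawn, the methylene end goes to C10, the ring carbon with the methyl group, and the substituted end goes to C1, the ring carbon next to N2.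

What does the product look like? C1 and C10 are now bridgeheads, joined by three bridges of two atoms each: N2 and N5, C4 and N3, C11 and C6. The nitrogen pair holds a double bond, the carbon-nitrogen pair holds a double bond, and the pair from the alkene is saturated. Any two bridges with the bridgeheads close a six-membered ring. C1, C10 and C11 are the stereocentres drawn in the product.

How high is the step?

No structure was relaxed in a solvent: each number there rests on single points at the gas-phase geometries and is set against the gas phase; energies are electronic, at B3LYP-D3(BJ)/def2-SVP, the barrier counted from the complex of the two partners; 0.5 kcal/mol or less counts as about the same. The calculation finds a barrier of 21.3 kcal/mol in the gas phase for this step.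

With the conductor-like model, acetonitrile lowers the barrier by 0.6 kcal/mol; toluene lowers it by 0.3 kcal/mol: the second counts as about the same as in the gas phase. With SMD, acetonitrile lowers the barrier by 0.1 kcal/mol; toluene raises it by 0.5 kcal/mol: both count as about the same as in the gas phase. The two continuum models part most for toluene: SMD gives a barrier 0.8 kcal/mol higher than the conductor-like model.

And the charge on the reacting atoms of the step?

The charges are IAO charges. The labelled atoms are C10, N3, C4, C1, N2 and N5 of the ring and C6 and C11 of the alkene, and at them C10-C6 and C1-C11 form, C6-C11, C10-N5, C10-N3, N2-C1 and C4-C1 each drop to a single bond, and N5-N2 and N3-C4 each rise to a double bond. Signs aside, the labelled atoms bear about as much charge at the transition state as at the reactant end of the path. Of every 100 steps computed alike whose labelled atoms bear about as much charge, signs aside, at the transition state, acetonitrile in the conductor-like model lowers the barrier in 51, leaves it about the same in 33 and raises it in 16: this step is one of the 51 with the lower barrier; in SMD acetonitrile leaves this step's barrier about the same.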